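Which bonds does the step `Brc1ccc(-[c:1]2[n:7][n:11][cH:10][n:4][n:6]2)cc1.C[C:9]#[CH:2]>>C[C:9]1=[CH:2][C@@H:10]2[N:11]=[N:7][C@@:1]1(c1ccc(Br)cc1)[N:6]=[N:4]2` make and break, and what barrier does it carry?

C1-C9 and C10-C2 have to be made. The step drawn here, read from left to right, is a Diels-Alder reaction of an azine with an alkyne.

The azine is `Brc1ccc(-[c:1]2[n:7][n:11][cH:10][n:4][n:6]2)cc1`, a six-membered ring that runs C1, N7, N11, C10, N4, N6 and holds its four nitrogen atoms in two adjacent pairs, N7-N11 and N6-N4. C1 carries a para-bromophenyl group and C10 carries a hydrogen atom. The alkyne is `[CH:2]#[C:9]C`, propyne, whose triple bond C9-C2 has a methyl group on C9 and a hydrogen atom on C2. C1 and C10 stand opposite one another in the ring, and these two carbon atoms take up the two ends of the alkyne: C9, with its methyl group, bonds to C1, and C2, with its hydrogen atom, bonds to C10. No bond is broken outright. In the ring, C1-N6, C1-N7, N4-C10 and N11-C10 each drop to a single bond, N6-N4 and N7-N11 each rise to a double bond, and C9-C2 drops to a double bond. What is new in the product `C[C:9]1=[CH:2][C@H:10]2[N:4]=[N:6][C@:1]1(c1ccc(Br)cc1)[N:7]=[N:11]2` is its bicycle: C1 and C10 are bridgeheads linked by three bridges of two atoms each, C1 now bears the aryl group, C9, N6 and N7, and C10 bears its hydrogen atom, C2, N4 and N11.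

In this class two molecules meet at the saddle point; its barriers here are measured from the separated molecules, at B3LYP-D3(BJ)/def2-SVP, gas phase, on that level's own geometries and harmonic frequencies. The energy that vibrations keep at absolute zero, the zero-point energy, differs between starting point and saddle point: that difference is added to the electronic barrier. A correction of +1.1 kcal/mol leads from this step's barrier of 13.1 kcal/mol in electronic energy to 14.2 kcal/mol with zero-point energy. 182 steps counted for the class: a median correction of +1.1 kcal/mol, four in five between +0.8 kcal/mol and +1.5 kcal/mol; this step's correction lies inside that range. Add 1.1 kcal/mol to a further step's electronic barrier to estimate its barrier with zero-point energy; of the class's counted steps at least four in five lay within the margin, 0.4 kcal/mol. On this step the rule predicts 14.2 kcal/mol, the calculation finds 14.2 kcal/mol, 0.0 kcal/mol away, inside the margin.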